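The bonds to be made and broken are read from `CC(=O)[C:6]#[N+:1][O-:3].CCO[C:9]#[CH:4]>>CCO[c:9]1[c:6](C(C)=O)[n:1][o:3][cH:4]1`. The step drawn here, read from left to right, is a 1,3-dipolar cycloaddition of a nitrile oxide to an alkyne. Two bonds have to be made, C6-C9 and O3-C4. On the left stand two separate molecules. The nitrile oxide carries an acetyl group on C6; C6 is triple-bonded to N1, N1 bears a formal positive charge, and O3, singly bonded to N1, bears a formal negative charge. The alkyne is ethoxyacetylene: C9 carries the oxygen of an ethoxy group, and C4, at the other end of the triple bond, carries one hydrogen. On the right stands one neutral molecule, an isoxazole whose ring of five atoms runs O3, N1, C6, C9, C4. No pair of atoms comes apart: C6-N1 and C9-C4, each drawn triple on the left, are ring bonds on the right. The new bond C6-C9 joins the carbon bearing the acetyl group to the carbon bearing the ethoxy group; the new bond O3-C4 joins the oxygen of the former nitrile oxide to the carbon bearing the hydrogen. By reaction energy is meant the difference between the separate, relaxed molecules of the two sides; the comparison is of electronic energies in the gas phase; the geometries come from B3LYP-D3(BJ)/def2-SVP and stay the same at both levels. This step's reaction energy is -84.3 kcal/mol at M06-2X/def2-TZVP and -88.9 kcal/mol at ωB97M-V/def2-TZVP; the shift is -4.6 kcal/mol. For this class (231 counted steps), the median shift is -4.8 kcal/mol, with eight of ten between -5.4 kcal/mol and -3.9 kcal/mol; this step is among those counted and lies inside that span. On a further step of the class, the reaction energy at ωB97M-V/def2-TZVP is estimated as the one at M06-2X/def2-TZVP less 4.8 kcal/mol, usually to within 0.9 kcal/mol (how far that span reaches from its median); such a margin covers the move from one level to the other and says nothing of the error left at the second. For this step the rule yields -84.3 kcal/mol less 4.8 kcal/mol, that is -89.1 kcal/mol; the value computed at ωB97M-V/def2-TZVP is -88.9 kcal/mol; the difference, 0.2 kcal/mol, is inside the margin.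

How often such an estimate holds was counted on some computed cases of the class; for further cases it may hold less often.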